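`COC(=O)C[N+:1](=[CH2:9])[O-:2].C[C:6]#[C:8]Br>>COC(=O)C[N:1]1[CH2:9][C:6](C)=[C:8](Br)[O:2]1`

`CC[N+:1](=[CH2:9])[O-:2].C[C:6]#[C:8]Br>>CC[N:1]1[CH2:9][C:6](C)=[C:8](Br)[O:2]1`

Read from left to right, both reactions drawn here are of one class: each is a 1,3-dipolar cycloaddition of a nitrone to an alkyne.

What stays the same in both reactions is the alkyne and the reacting core of the nitrone. The alkyne has a triple bond between C6 and C8, with a methyl group on C6 and a bromine atom on C8. The nitrone has N1, formally positive, doubly bonded to the methylene carbon C9 and singly bonded to O2, which is formally negative. In the (methoxycarbonyl)methyl member and in the ethyl member alike, two bonds form, C9-C6 and O2-C8, and no bond is drawn as breaking. In the same step C9-N1 drops to a single bond and C6-C8 drops to a double bond. The one group that is changed sits directly on N1, an atom that forms no new bond and stands next to C9 and O2, the two nitrone atoms that do. That group is a methylene carrying a methyl ester in the (methoxycarbonyl)methyl member and a methylene carrying a methyl group in the ethyl member. Each product is a neutral ring of five atoms, joined in the order N1, C9, C6, C8, O2, and it keeps the changed group on N1.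

Both kinds of energy rest on the geometries computed at B3LYP-D3(BJ)/def2-SVP, and the harmonic frequencies are computed there too; a gap is called only where it is larger than 1.0 kcal/mol; every barrier below is computed at B3LYP-D3(BJ)/def2-SVP in the gas phase; both members' barriers are counted from the separated molecules; 298.15 K and 1 atm, ideal gas, are the conditions of the free energies; the free energy, unlike the electronic energy, counts that two separate molecules give up free motion to reach one saddle point.

In electronic energy the barrier is 6.3 kcal/mol for the (methoxycarbonyl)methyl member and 10.2 kcal/mol for the ethyl member: the two lie 3.9 kcal/mol apart, and the (methoxycarbonyl)methyl member has the lower barrier.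

In free energy, the (methoxycarbonyl)methyl member has a barrier of 20.3 kcal/mol and the ethyl member one of 22.8 kcal/mol: the two lie 2.5 kcal/mol apart, and the (methoxycarbonyl)methyl member has the lower barrier.

The barriers move by +14.0 kcal/mol for the (methoxycarbonyl)methyl member and by +12.6 kcal/mol for the ethyl member between electronic energy and free energy; with its sign, as the ethyl member's barrier less the (methoxycarbonyl)methyl member's, the gap reads +3.9 kcal/mol and then +2.5 kcal/mol: a move of 1.4 kcal/mol.

Across 264 counted pairs of 272 reactions in this class, the median size of a barrier's move is 13.4 kcal/mol, that of a gap's move 0.5 kcal/mol; 0.9 kcal/mol or less is the move of eight gaps in ten; 181 of the pairs have a gap that is called in electronic energy: in free energy the order is kept in 162 of these, turned round in none and too close to call in 19; this pair is among those counted.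

When a further pair of the class is taken up, carry the gap over from electronic energy to free energy unchanged and allow 0.9 kcal/mol, which covers eight cases of ten; the barriers themselves move at least twice as far: 13.4 kcal/mol in the median against 0.5 kcal/mol; these numbers are on the change of the kind of energy alone, not on how true the harmonic treatment is.

With 1.4 kcal/mol, the move of this pair's gap lies beyond the allowance of 0.9 kcal/mol; the order of the two holds, with the (methoxycarbonyl)methyl member the lower in electronic energy as in free energy.

How often such an estimate holds was counted on some computed cases of the class; for further cases it may hold less often.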